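`Cl[C:2]#[N+:1][O-:8].N#CCOC(=O)[CH:7]=[CH2:9]`

Notes to self: nitrile oxide plus acrylate esters, four esters, one reaction.

Start with what hangs on the reacting atoms. In `[O-:8][N+:1]#[C:2]Cl`, the same molecule in all four members, C2 carries the chlorine and is bonded to N1, and N1 carries O8. In the other partner the carbon-carbon double bond is C9-C7. C9 is a bare methylene end, and C7 carries the ester group. Written out for the cyanomethyl member, the step is `Cl[C:2]#[N+:1][O-:8].N#CCOC(=O)[CH:7]=[CH2:9]>>N#CCOC(=O)[C@H:7]1[O:8][N:1]=[C:2](Cl)[CH2:9]1`. Two bonds form, C2-C9 and O8-C7, while C9-C7 drops to a single bond and N1-C2 drops from a triple to a double bond. The reacting atoms form a ring of five atoms at the transition state. In the product, `N#CCOC(=O)[C@@H:7]1[CH2:9][C:2](Cl)=[N:1][O:8]1` for this member, the chlorine stays on C2 and the ester group stays on C7.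

What varies is the group on the ester oxygen. Going out from C7, you pass the carbonyl carbon, then the ester oxygen, and only then reach that group, so it stands away from all the reacting atoms. The four partners are `C=CC(=O)OCC#N`, `C=CCOC(=O)C=C`, `C=CC(=O)OC(C)C` and `C=CC(=O)Oc1ccccc1`. As drawn, they sort like this. The cyanomethyl and allyl members both have a methylene on the ester oxygen, and that methylene bears a cyano group in one and a carbon-carbon double bond in the other. The isopropyl member has a carbon bearing two methyl groups there. The phenyl member has the oxygen directly on a carbon of a six-membered ring.

The forecaster reasoned that this remote group would matter only through the electronic character of the ester. It argued that a stronger acceptor ester would pull electron density from the double bond and should bring the barrier down. The forecaster assumed that a plain alkoxy oxygen would weaken the acceptor by giving its lone pair to the carbonyl. The cyano group should make the ester oxygen a poor donor, which would put the cyanomethyl member lowest. Phenyl should come next, with the ring taking up the oxygen lone pair, though less sharply than the pull of the cyano group. The allyl group was thought to be close to a neutral reference. The isopropyl group would be the strongest electron releaser of the set, so its barrier should be the highest.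

Now energies. What follows is electronic energy at ωB97M-V/def2-TZVP on geometries from B3LYP-D3(BJ)/def2-SVP in the gas phase wherever nothing else is named, with each barrier counted from the separated molecules. On the sequence of the four barriers, the blind forecast that the barriers would rise in the order the cyanomethyl member, the phenyl member, the allyl member and the isopropyl member stays open: the calculation does not settle it: in rising order of the barrier in electronic energy above the separated molecules at ωB97M-V/def2-TZVP//B3LYP-D3(BJ)/def2-SVP in the gas phase: the phenyl member, 5.2 kcal/mol, and the allyl member, 5.8 kcal/mol, and the cyanomethyl member, 5.8 kcal/mol, and the isopropyl member, 6.1 kcal/mol, about the same. The whole spread comes to a range of 0.9 kcal/mol between the lowest and the highest value of the barrier in electronic energy above the separated molecules at ωB97M-V/def2-TZVP//B3LYP-D3(BJ)/def2-SVP in the gas phase in the series. Beside it stands a range of 0.6 kcal/mol between the lowest and the highest value of the barrier in electronic energy above the separated molecules at B3LYP-D3(BJ)/def2-SVP in the gas phase in the series.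

Which other quantity changes from member to member along with the barrier? Reaction energy to begin with. In rising order of the reaction energy in electronic energy between the separate, relaxed molecules of the two sides at ωB97M-V/def2-TZVP//B3LYP-D3(BJ)/def2-SVP in the gas phase: the allyl member, -58.7 kcal/mol, and the isopropyl member, -58.2 kcal/mol, and the phenyl member, -58.1 kcal/mol, about the same; the cyanomethyl member, -56.9 kcal/mol.

Next, the saddle points themselves. The bond orders are of Wiberg's kind, in the IAO basis, at B3LYP-D3(BJ)/def2-SVP. The transition state is early in all four members. For the two new bonds, the geometries carry lengths of 2.24 Å for C2-C9 and 2.47 Å for O8-C7 at the transition state of the cyanomethyl member and lengths of 2.26 Å for C2-C9 and 2.47 Å for O8-C7 at the transition state of the allyl member. The remaining pair has lengths of 2.25 Å for C2-C9 and 2.48 Å for O8-C7 at the transition state of the isopropyl member and lengths of 2.24 Å for C2-C9 and 2.49 Å for O8-C7 at the transition state of the phenyl member. In bond-order terms, C2-C9 stands at 26% of its change in bond order at the transition state of the cyanomethyl member, and O8-C7 stands at 17% of its change in bond order. Turning to the phenyl ester, C2-C9 stands at 26% of its change in bond order at the transition state of the phenyl member, and O8-C7 stands at 17% of its change in bond order. On the allyl side, C2-C9 stands at 25% of its change in bond order at the transition state of the allyl member, and O8-C7 stands at 16% of its change in bond order. Then the isopropyl ester: C2-C9 stands at 25% of its change in bond order at the transition state of the isopropyl member, and O8-C7 stands at 17% of its change in bond order.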